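Start with me at the reactant end of the path, where every bond still stands as drawn. You have the whole step in one line: `COC(=O)[C:4]1=[CH:9][C@H:11]2[C:1](=O)[O:2][C@@H:6]1[C:5](C=O)=[C:7]2C>>COC(=O)[c:4]1[cH:9][cH:11][c:7](C)[c:5](C=O)[cH:6]1.O=[C:1]=[O:2]`.

What is the molecule on the left? It is a bicyclic molecule with two bridgehead carbons, C6 and C11, each carrying one hydrogen. Three bridges of two atoms each connect them. In the first, C4 is bonded to C6, C9 is bonded to C11, and a double bond joins C4 and C9. In the second, C5 is bonded to C6, C7 is bonded to C11, and a double bond joins C5 and C7. The third is a lactone link: O2 is bonded to C6, C1 is bonded to C11, and C1 also carries a carbonyl oxygen. And what stands on the right? You see two molecules, a benzene ring with three substituents, and carbon dioxide, which holds C1 and O2.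

The step drawn here, read from left to right, is a retro-Diels-Alder loss of carbon dioxide from the bicyclic adduct of a 2-pyrone and an alkyne.

Which bonds break? There are two, C11-C1 and C6-O2. Which bonds form? None does: every pair of atoms bonded in the products is already bonded in the reactant. The bridge of O2 and C1 comes away with its carbonyl oxygen, and O2-C1 rises to a double bond. The six carbons C4, C9, C11, C7, C5 and C6 stay in their six-membered ring. C11-C9, C11-C7, C4-C6 and C6-C5, single as drawn in the reactant, gain double-bond character in the benzene ring. C9-C4 and C7-C5, drawn double in the reactant, become ring bonds of that benzene ring.

What sits at the atoms that lose their bonds? Take C6 to begin with. Its carbon neighbours are C4, which bears the methyl ester group, and C5, which bears the formyl group. Now take C11. Its carbon neighbours are C9, which carries one hydrogen, and C7, which bears a methyl group. C1 bears only its carbonyl oxygen, and O2 is bonded only to C1 and C6. Each of the three groups stays on its carbon through to the product, where C6 stands between the carbons bearing the ester and formyl groups, and the methyl group on C7 stands beside the formyl group on C5.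

Energies are electronic, at B3LYP-D3(BJ)/def2-SVP in the gas phase, counted from the minimum at the reactant end of the path; how far a bond has come means the share made of its change in Wiberg bond order between the path's two ends. This step's barrier is 14.1 kcal/mol and its reaction energy -50.4 kcal/mol. The saddle point has C11-C1 at 1.78 Å (bond order 0.61) and C6-O2 at 1.90 Å (bond order 0.46). On the mean the two breaking bonds have come 40% of their way at the saddle point; the 372 steps of its class computed alike show a median of 39%, eight of ten between 36% and 41%: this step lies at the upper edge of that span, within a point of its end. These steps split at their median reaction energy, -53.4 kcal/mol: the more downhill half has its saddle points at a median of 39%, the other half at 39%: within a point of each other: in this class the two halves do not part; this step is of the less downhill half. Beside two other classes computed alike, from the most downhill on, each with its median reaction energy and the median of how far the bonds have come at its saddle points: this step's class, 372 steps: -53.4 kcal/mol, 39%; a 1,3-dipolar cycloaddition of a nitrile oxide to an alkene, 1,493 steps: -34.6 kcal/mol, 26%; a loss of carbon monoxide from a furan-2,3-dione to an alpha-oxoketene, 328 steps: +19.0 kcal/mol, 68%. Over the steps of this step's class the bond in C11-C1's place is the further along at the saddle point in 0 of every 100, the one in C6-O2's place in 83; in 17 the two are level or no call can be made; in this step C6-O2 is the further along. A next step of this step's class has 3 points to allow for around the class's median: eight of ten or more of its steps keep within that. At the more reliable ωB97M-V/def2-TZVP the median reaction energy for the 1,3-dipolar cycloaddition of a nitrile oxide to an alkene would be about -45 kcal/mol in place of -34.6 kcal/mol.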